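`C[C:2](O)=[O:3].[H]/N=[CH:4]/[N:7](N)N`

Read off the structures, C2 of acetic acid, `C[C:2](O)=[O:3]`, is a carbonyl carbon that bears a methyl group and a hydroxyl group beside its double bond to O3. In the second molecule, `[H]/N=[CH:4]/[N:7](N)N`, C4 bears one hydrogen and stands in a double bond to an imine nitrogen that carries one hydrogen of its own; the third neighbour of C4 is N7. N7 holds no hydrogen and bears two amino groups: a chain of three nitrogens with N7 at its centre. Both molecules are neutral, and neither contains a ring. The step as drawn is `C[C:2](O)=[O:3].[H]/N=[CH:4]/[N:7](N)N>>[H]/N=[CH:4]/[O:3][C@:2](C)(O)[N:7](N)N`. What is called its class here: steps of two public data sets, computed anew, whose bonds form, break and change in order between the same elements and in the same pattern as this one's.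

Two molecules enter and one leaves. C2-N7 forms. O3-C4 forms. N7-C4 breaks. C2-O3 drops to a single bond. At the saddle point the reacting atoms C2, O3, C4 and N7 form a ring of four atoms. The methyl and hydroxyl groups on C2, the two amino groups on N7 and the imine double bond at C4 stand outside this list of changes, and no hydrogen changes its atom. In the product, `[H]/N=[CH:4]/[O:3][C@:2](C)(O)[N:7](N)N`, C2 is a saturated carbon with four different substituents, namely the methyl group, the hydroxyl group, O3 and N7, and it is drawn with a defined configuration. O3 now links C2 to C4, and C4 bears O3 in place of N7.

Gas phase, electronic energies, barriers from the separated molecules; the geometries come from B3LYP-D3(BJ)/def2-SVP. From B3LYP/def2-SVP to B3LYP-D3(BJ)/def2-SVP this step's barrier goes from 51.7 kcal/mol to 44.5 kcal/mol: by -7.2 kcal/mol. The class's own record, 121 steps computed alike: a median move of -5.4 kcal/mol, eight of ten from -7.3 kcal/mol to -4.1 kcal/mol: this step lies inside that span. What to allow for on a next step of this class computed alike: 1.9 kcal/mol around the barrier at B3LYP/def2-SVP with the class's median added, as in eight of ten or more of these steps. For this step too the sum came within the allowance: 46.3 kcal/mol, 1.8 kcal/mol from its barrier at B3LYP-D3(BJ)/def2-SVP; taken as it is, the barrier at B3LYP/def2-SVP misses that at B3LYP-D3(BJ)/def2-SVP by 7.2 kcal/mol; this step is itself among the 121 steps counted.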